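`O=[C:1]=[CH:3]Br.CC(C)(C)[CH:6]=[O:2]`

Two bonds form, C3-C6 and C1-O2. Nothing breaks outright: C3-C1 drops to a single bond, and C6-O2 drops to a single bond. In `O=[C:1]=[CH:3]Br`, C1 is double-bonded to its own oxygen and to C3, and C3 carries the bromine. In `CC(C)(C)[CH:6]=[O:2]`, C6 carries the tert-butyl group and is double-bonded to O2. The two molecules become `CC(C)(C)[C@H:6]1[O:2][C:1](=O)[C@H:3]1Br`, in which C6, C3, C1 and O2 make up a four-membered ring.

Which structures do the energies of this step belong to? The saddle point and the minima on both sides were optimised at B3LYP-D3(BJ)/def2-SVP in the gas phase. Every other level in this text is a single point on those structures. Two questions are open: how far does the barrier differ from level to level, and how high is it at each one? Barriers are counted from the separated molecules; unless something else is named they are given in electronic energy, in the gas phase, at B3LYP-D3(BJ)/def2-SVP.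

How far, then, does each level stand from the geometry's own? The levels come one functional after another, one basis set after another. The first single point keeps the basis set of the optimisation and leaves the dispersion term off. In electronic energy in the gas phase, the change from B3LYP-D3(BJ)/def2-SVP to B3LYP/def2-SVP//B3LYP-D3(BJ)/def2-SVP raises the barrier, counted from the separated molecules, by 6.8 kcal/mol. The second keeps the functional of the optimisation, dispersion term included, and takes another basis set. In electronic energy in the gas phase, the change from B3LYP-D3(BJ)/def2-SVP to B3LYP-D3(BJ)/def2-TZVP//B3LYP-D3(BJ)/def2-SVP raises the barrier, counted from the separated molecules, by 3.5 kcal/mol. The third turns to another functional on the basis set of the optimisation. In electronic energy in the gas phase, the change from B3LYP-D3(BJ)/def2-SVP to ωB97X-D/def2-SVP//B3LYP-D3(BJ)/def2-SVP raises the barrier, counted from the separated molecules, by 3.4 kcal/mol. The fourth has another functional again, on the basis set of the second single point. In electronic energy in the gas phase, the change from B3LYP-D3(BJ)/def2-SVP to ωB97M-V/def2-TZVP//B3LYP-D3(BJ)/def2-SVP raises the barrier, counted from the separated molecules, by 4.8 kcal/mol.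

How high is the barrier itself? The calculation gives a 20.6 kcal/mol barrier in electronic energy above the separated molecules at B3LYP-D3(BJ)/def2-SVP in the gas phase. The first single point returns a 27.4 kcal/mol barrier in electronic energy above the separated molecules at B3LYP/def2-SVP//B3LYP-D3(BJ)/def2-SVP in the gas phase. The second comes out with a 24.1 kcal/mol barrier in electronic energy above the separated molecules at B3LYP-D3(BJ)/def2-TZVP//B3LYP-D3(BJ)/def2-SVP in the gas phase. Next comes a 24.0 kcal/mol barrier in electronic energy above the separated molecules at ωB97X-D/def2-SVP//B3LYP-D3(BJ)/def2-SVP in the gas phase. The fourth single point ends on a 25.4 kcal/mol barrier in electronic energy above the separated molecules at ωB97M-V/def2-TZVP//B3LYP-D3(BJ)/def2-SVP in the gas phase.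

What remains is the energy between the two sides of the step, taken in the same order. The optimisation's own level yields a -34.0 kcal/mol reaction energy in electronic energy between the separate, relaxed molecules of the two sides at B3LYP-D3(BJ)/def2-SVP in the gas phase. The first single point returns a -26.8 kcal/mol reaction energy in electronic energy between the separate, relaxed molecules of the two sides at B3LYP/def2-SVP//B3LYP-D3(BJ)/def2-SVP in the gas phase. The second comes out with a -28.1 kcal/mol reaction energy in electronic energy between the separate, relaxed molecules of the two sides at B3LYP-D3(BJ)/def2-TZVP//B3LYP-D3(BJ)/def2-SVP in the gas phase. Next comes a -38.4 kcal/mol reaction energy in electronic energy between the separate, relaxed molecules of the two sides at ωB97X-D/def2-SVP//B3LYP-D3(BJ)/def2-SVP in the gas phase. The fourth single point ends on a -34.3 kcal/mol reaction energy in electronic energy between the separate, relaxed molecules of the two sides at ωB97M-V/def2-TZVP//B3LYP-D3(BJ)/def2-SVP in the gas phase.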